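For the step `COc1ccccc1[C:7]1=[C:9](Cl)[CH2:5][C:2](=[O:1])[CH2:3]1>>COc1ccccc1[C:7]([C:9](Cl)=[CH2:5])=[CH2:3].[C-:2]#[O+:1]`, which bonds change, where does the transition state lie, and how high is the barrier?

The carbonyl carbon C2 bears O1 and is bonded to two methylene carbons, C3 and C5. C3 is joined to C7, which carries an aryl ring with a methoxy group, and C5 is joined to C9, which carries chlorine. C7 and C9 are linked by the ring's double bond. The two sides of the ring differ: one leads to the aryl ring, the other to chlorine. As drawn, two bonds break, C5-C2 and C3-C2, and C2 leaves with O1. C5-C9 rises to a double bond, C7-C3 rises to a double bond, C2-O1 rises to a triple bond, and C9-C7 drops to a single bond. As drawn, from left to right, this step is a cheletropic loss of carbon monoxide from a cyclic ketone to a diene.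

The forecaster pictured C2 departing with O1 while C3 and C5 became the ends of a new diene. The forecaster reasoned that both bonds to C2 would lengthen in the same transition state, so the path should run in one stage. It reasoned that the aryl ring on C7 would conjugate with the new C7-C3 double bond and that chlorine on C9 would be a weaker stabiliser. From this the forecaster expected C3-C2 to change before C5-C2. The forecaster expected a central transition state midway between reactant and products. The forecaster reasoned that two bonds to one carbon would have to weaken at once, and that the groups on the alkene carbons would lower the barrier only modestly.

In what follows, energies are given in electronic energy at B3LYP-D3(BJ)/def2-SVP in the gas phase, unless something else is named, and a barrier is counted from the minimum at the reactant end of the path. Throughout, the bond orders are of Wiberg's kind, in the IAO basis. The two bonds to follow along the path are C5-C2 and C3-C2.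

The atom to watch is C2: at 1% of the stretch of the path in which the bonds change the electronic energy at B3LYP-D3(BJ)/def2-SVP in the gas phase is 19.5 kcal/mol above the minimum at the reactant end of the path, with C5-C2 at 1.61 Å (bond order 0.89), C3-C2 at 1.57 Å (0.92). Where does the transition state lie? The transition state lies at 51% of the stretch of the path in which the bonds change. Around C2, at 51% of the stretch of the path in which the bonds change the electronic energy at B3LYP-D3(BJ)/def2-SVP in the gas phase is 55.2 kcal/mol above the minimum at the reactant end of the path, with C5-C2 at 2.14 Å (bond order 0.40), C3-C2 at 2.08 Å (0.43).

The calculation puts this step at a 55.2 kcal/mol barrier in electronic energy above the minimum at the reactant end of the path at B3LYP-D3(BJ)/def2-SVP in the gas phase. Beside it stands a 57.1 kcal/mol barrier in electronic energy above the minimum at the reactant end of the path at ωB97M-V/def2-TZVP//B3LYP-D3(BJ)/def2-SVP in the gas phase. As to the height, the blind forecast of 45.0 kcal/mol for the barrier in electronic energy above the minimum at the reactant end of the path at B3LYP-D3(BJ)/def2-SVP in the gas phase lies 10.2 kcal/mol under the calculated value. The blind forecast that the transition state would be central holds: judged by how far the bond changes have come, the transition state is central.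

Do C5-C2 and C3-C2 change one after the other? At the transition state, C5-C2 and C3-C2 are about equally far along. Over the whole stretch, C5-C2 is half changed at 45% of the stretch of the path in which the bonds change, and C3-C2 is half changed at 47% of that stretch. On the sequence of the two bonds, the blind forecast that C3-C2 would change before C5-C2 along the path stays open: the calculation does not settle it. The forecast that the path would run in one stage holds: the path runs in one stage.

The point at 51% of the stretch of the path in which the bonds change is not the path's end: its energy stands 26.5 kcal/mol above the minimum at the product end of the path. The calculation finds a 28.7 kcal/mol reaction energy in electronic energy between the minima at the two ends of the path at B3LYP-D3(BJ)/def2-SVP in the gas phase.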